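In the reactant of `CC(C)O[C:2]1=[CH:5][C@:8](C)([C:9](C)=O)[CH:6]=[CH:1]1>>CC(C)O[C:2]1=[CH:1][C@@H:6]([C:9](C)=O)[C:8](C)=[CH:5]1`, the ring carbon C8 carries two groups, a methyl group and an acetyl group whose carbonyl carbon is C9, and an isopropoxy group stands on C2, two ring bonds from C8 by way of C5. As drawn, from left to right, this step is a [1,5]-sigmatropic shift of an acyl group around a cyclopentadiene ring.

The reactant holds a five-membered carbon ring with two double bonds. C8 is its one ring atom with four single bonds, and it is a stereocentre. Its ring neighbours are C5 and C6, each bearing one hydrogen. C5 is doubly bonded to C2, the carbon that bears the isopropoxy group, and C6 is doubly bonded to C1, which bears one hydrogen. The acetyl group is attached to the ring through C9 alone.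

One bond breaks and one forms: C9-C8 breaks, and C9-C6 forms, so the acetyl group passes from C8 to the neighbouring ring carbon C6. Within the ring, C8-C5 rises to a double bond and C1-C2 rises to a double bond. C6-C1 drops to a single bond and C2-C5 drops to a single bond.

The product has C6 as its new stereocentre, bearing the acetyl group and a hydrogen. C8 is now a doubly bonded ring carbon that bears the methyl group, and the isopropoxy group on C2 stands on the new double bond to C1.

Counted from the reactant at its lowest located minimum: electronic energies, gas phase, geometries from B3LYP-D3(BJ)/def2-SVP throughout. Between B3LYP-D3(BJ)/def2-SVP and ωB97M-V/def2-TZVP this step's barrier moves by +3.0 kcal/mol: from 21.2 kcal/mol to 24.2 kcal/mol. The class's own record, 136 steps computed alike: a median move of +2.2 kcal/mol, eight of ten from 0.0 kcal/mol to +3.3 kcal/mol: this step lies inside that span. What to allow for on a next step of this class computed alike: 2.2 kcal/mol around the barrier at B3LYP-D3(BJ)/def2-SVP with the class's median added, as in eight of ten or more of these steps. On this step itself 21.2 kcal/mol with the median added gives 23.4 kcal/mol, 0.8 kcal/mol from the 24.2 kcal/mol at ωB97M-V/def2-TZVP: within that allowance; with nothing added the two barriers lie 3.0 kcal/mol apart; this step is itself among the 136 steps counted.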